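`CC(=O)[C@@H:5]([C:4](C)=[O:1])[SiH3:2]`

As drawn, C5 bears a hydrogen, the silyl group around Si2 and two acetyl groups. One of these acetyl groups is the reacting one: its carbonyl carbon is C4, which also carries a methyl group, and its oxygen is O1. The reaction as drawn is `CC(=O)[C@@H:5]([C:4](C)=[O:1])[SiH3:2]>>CC(=O)/[CH:5]=[C:4](\C)[O:1][SiH3:2]`. As drawn, from left to right, this step is a 1,3-shift of a silyl group from carbon to oxygen.

Which bonds must change? Si2-O1 forms and Si2-C5 breaks. C5-C4 gains double-bond character, and C4-O1 drops to a single bond. On the right-hand side O1 stands between C4 and Si2. C5 keeps its hydrogen and the second acetyl group, which is drawn alike on both sides. Si2 carries three hydrogens throughout.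

What might one foresee from these structures alone? The forecaster pictured Si2 bridging C5 and O1 in one transition state. It concluded that the path should have a single stage with no intermediate.

Where on the path should the saddle point lie? The forecaster reasoned that silicon would bind oxygen more strongly than carbon. It inferred that the transition state should come early. It pictured the silicon-oxygen contact as well developed there, while the silicon-carbon bond would be only partly stretched.

The sequence at silicon was a further matter. The forecaster argued that silicon would take up O1 before letting go of C5. It guessed that Si2-O1 would change ahead of Si2-C5.

The height of the barrier was the last matter. The forecaster thought that pentacoordinate silicon would cost energy. It reasoned that the second acetyl group would offset that cost by stabilising negative charge on C5.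

Now to the path itself. The level is B3LYP-D3(BJ)/def2-SVP in the gas phase and the energies are given in electronic energy, unless something else is named; a barrier is counted from the minimum at the reactant end of the path. The bond orders are of Wiberg's kind, in the IAO basis and the charges are IAO charges.

Watch Si2 as it stands between O1 and C5. 50% into the stretch of the path in which the bonds change, the electronic energy at B3LYP-D3(BJ)/def2-SVP in the gas phase stands at 22.3 kcal/mol above the minimum at the reactant end of the path; Si2-O1 is 1.98 Å long (bond order 0.38), Si2-C5 is 2.22 Å long (0.48).

Where does the transition state lie? The transition state comes at 55% of the stretch of the path in which the bonds change. The blind forecast that the transition state would be early does not hold: judged by how far the bond changes have come at the transition state, 55% on average (under 40% early, over 60% late), the transition state is central; the per cent of the stretch says where it lies on the way, which is another measure.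

How high is the transition state? The calculation gives a barrier of 20.9 kcal/mol in electronic energy above the minimum at the reactant end of the path at ωB97M-V/def2-TZVP//B3LYP-D3(BJ)/def2-SVP in the gas phase. Beside it stands a barrier of 22.9 kcal/mol in electronic energy above the minimum at the reactant end of the path at B3LYP-D3(BJ)/def2-SVP in the gas phase. The blind forecast of 25.0 kcal/mol for the barrier in electronic energy above the minimum at the reactant end of the path at B3LYP-D3(BJ)/def2-SVP in the gas phase was 2.1 kcal/mol too high.

Now the two bonds at Si2 again. Si2-O1 reaches half of its change at 51% of the stretch of the path in which the bonds change. Si2-C5 reaches half of its change at 53% of that stretch. The blind forecast that Si2-O1 would change before Si2-C5 along the path stays open: the calculation does not settle it.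

On the number of stages: the forecast that the path would run in one stage holds: the path has a single stage.

Back to Si2, O1 and C5. 97% into the stretch of the path in which the bonds change, the electronic energy at B3LYP-D3(BJ)/def2-SVP in the gas phase stands at 5.0 kcal/mol above the minimum at the reactant end of the path; Si2-O1 is 1.74 Å long (bond order 0.72), Si2-C5 is 2.69 Å long (0.04).

The point at 97% of that stretch is not the path's end: its energy stands 17.1 kcal/mol above the minimum at the product end of the path. The step has a -12.1 kcal/mol reaction energy in electronic energy between the minima at the two ends of the path at B3LYP-D3(BJ)/def2-SVP in the gas phase.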